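`c1ccc([CH:3]=[N+:7]=[N-:2])cc1.C[C:9]#[C:4]CO>>C[C:9]1=[C:4](CO)[C@H:3](c2ccccc2)[N:7]=[N:2]1`

`c1ccc([CH:3]=[N+:7]=[N-:2])cc1.CS[C:4]#[C:9]C>>CS[C:4]1=[C:9](C)[N:2]=[N:7][C@@H:3]1c1ccccc1`

Read from left to right, both reactions drawn here are of one class: each is a 1,3-dipolar cycloaddition of a diazo compound to an alkyne.

Both the hydroxymethyl member and the methylthio member start from the same diazo compound, phenyldiazomethane, in which C3 carries a phenyl ring and one hydrogen and is joined to the central nitrogen N7, with N2 at the terminus. The alkyne partner also keeps one end unchanged: C9 carries a methyl group in each member. In both reactions two new bonds form, C3-C4 and N2-C9, each joining one end of the diazo unit to one alkyne carbon. No bond between two atoms is lost outright. C3-N7 drops to a single bond, and the triple bond C4-C9 is drawn as a double bond in the product. The one group that is changed sits on C4, an atom that acquires a new bond in the reaction. In the hydroxymethyl member, C4 carries a hydroxymethyl group, attached through its methylene carbon; in the methylthio member, it carries a methylthio group, attached through sulfur. Each product is a five-membered ring of three carbon atoms and two nitrogen atoms. Within it, N2 and N7 are joined by a double bond, C3 bears the phenyl ring and one hydrogen, and C4 and C9 keep their substituents on the ring's carbon-carbon double bond.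

Either member's barrier starts from the separated molecules; the barriers are given in electronic energy, in the gas phase; a gap is called only where it is larger than 1.0 kcal/mol; one set of geometries, from B3LYP-D3(BJ)/def2-SVP, serves both levels. At B3LYP-D3(BJ)/def2-SVP, the hydroxymethyl member has a barrier of 10.4 kcal/mol and the methylthio member one of 12.1 kcal/mol; the gap is 1.7 kcal/mol, and the lower barrier is the hydroxymethyl member's. At ωB97M-V/def2-TZVP the barrier is 15.0 kcal/mol for the hydroxymethyl member and 15.7 kcal/mol for the methylthio member; at 0.7 kcal/mol apart the two are too close to call. With the change of level the hydroxymethyl member's barrier moves by +4.6 kcal/mol and the methylthio member's by +3.6 kcal/mol: the gap (the methylthio member's barrier less the hydroxymethyl member's) goes from +1.7 kcal/mol to +0.7 kcal/mol and so moves by 1.0 kcal/mol. Among 327 counted pairs that 313 reactions of the class form, the sizes of the moves have these medians: 3.5 kcal/mol for a barrier, 0.4 kcal/mol for a gap; for eight of ten gaps the move is 1.1 kcal/mol or less; counted over the 226 pairs whose gap is called at B3LYP-D3(BJ)/def2-SVP: the same order at ωB97M-V/def2-TZVP in 209, the other order in 4, too close to call in 13; this pair is one of those counted. Turning to a further pair of the class, the gap at ωB97M-V/def2-TZVP is estimated as the gap at B3LYP-D3(BJ)/def2-SVP, plus or minus 1.1 kcal/mol in eight cases of ten; the barriers themselves move at least twice as far: 3.5 kcal/mol in the median against 0.4 kcal/mol; these numbers leave aside how near either level comes to the truth. Worked on this pair: a move of 1.0 kcal/mol, within the allowance of 1.1 kcal/mol; and the order that is called at B3LYP-D3(BJ)/def2-SVP cannot be called at ωB97M-V/def2-TZVP.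

How often such an estimate holds was counted on some computed cases of the class; for further cases it may hold less often.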